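What can be read off the drawing before any number is trusted? The reactant `C/[CH:8]=[C:2](C)\[C:4](N)=[CH:1]/O` is an open chain of four reacting carbons, C8, C2, C4 and C1. C8 carries a methyl group and one hydrogen. C2 carries a methyl group. C4 carries the amino group, and C1 carries the hydroxy group and one hydrogen. The product `C[CH:8]1[C:2](C)=[C:4](N)[CH:1]1O` is a four-membered ring with the same four substituents.

Which bonds have to change? C1-C8 forms, and this is the only new bond. C4-C1 drops to a single bond, C2-C8 drops to a single bond, and C4-C2 rises to a double bond.

What would one say from the structures alone? The forecaster reasoned that the two chain ends would turn toward each other in the same sense while the double bonds shift in one pericyclic event. It thought that both heteroatom groups push electrons the same way, so that nothing would split the path into separate stages. The forecaster argued that closing an open conjugated chain to a small ring should cost energy. It reasoned that the saddle point would already need much of the new bond and much of the turning of the ends, so that it should come late. For the height, the forecaster judged ring closures of this type to be demanding, and it thought that the groups on the chain should take something off.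

What must be fixed before a bond order can be quoted? Its definition: the charges are IAO charges and the bond orders are of Wiberg's kind, in the IAO basis. And before an energy? The convention: the level is B3LYP-D3(BJ)/def2-SVP in the gas phase and the energies are given in electronic energy, unless something else is named; a barrier is counted from the minimum at the reactant end of the path.

Where do C1 and C8 stand at the start of the bond changes? In the calculation, 2% into the stretch of the path in which the bonds change, the electronic energy at B3LYP-D3(BJ)/def2-SVP in the gas phase stands at 21.5 kcal/mol above the minimum at the reactant end of the path; C1-C8 is 2.83 Å long (bond order 0.10).

The next thing to know is where the top lies. On the same scale, the transition state lies at 56% of the stretch of the path in which the bonds change. For the new bond itself, C1-C8 reaches half of its change at 56% of that stretch. As to position, the blind forecast that the transition state would be late does not hold: judged by how far the bond changes have come, the transition state is central.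

How high is the top? The path's own level yields a barrier in electronic energy above the minimum at the reactant end of the path at B3LYP-D3(BJ)/def2-SVP in the gas phase that comes to 48.8 kcal/mol. Single points on the same geometries yield a barrier in electronic energy above the minimum at the reactant end of the path at ωB97M-V/def2-TZVP//B3LYP-D3(BJ)/def2-SVP in the gas phase that comes to 51.6 kcal/mol. Set against the path's own value, the blind forecast of 37.0 kcal/mol for the barrier in electronic energy above the minimum at the reactant end of the path at B3LYP-D3(BJ)/def2-SVP in the gas phase was 11.8 kcal/mol too low.

What is left to look at beyond the top? The distance between the two ring-closing carbons near the end of the stretch: 96% into the stretch of the path in which the bonds change, the electronic energy at B3LYP-D3(BJ)/def2-SVP in the gas phase stands at 24.4 kcal/mol above the minimum at the reactant end of the path; C1-C8 is 1.76 Å long (bond order 0.88).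

One question remains, the number of stages. The blind forecast that the path would run in one stage holds: the path has a single stage.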